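In `CS[C:6]([CH2:8][O:2][CH:9]=[CH2:3])=[CH2:4]>>CS[C:6](=[CH2:8])[CH2:4][CH2:3][CH:9]=[O:2]`, the bond to be made is C3-C4 and the bond to be broken is O2-C8. As drawn, from left to right, this step is a Claisen-type [3,3]-sigmatropic rearrangement of an allyl vinyl or allyl aryl ether, sulfide or amine.

What is the reactant? It is the open chain `[CH2:3]=[CH:9][O:2][CH2:8][C:6](=[CH2:4])SC`, and its oxygen, O2, is an ether oxygen with a carbon on each side. On one side stands the vinyl unit: C9 carries one hydrogen and is double-bonded to the terminal methylene carbon C3. On the other side stands the allyl unit: the methylene carbon C8 is bonded to C6, and C6 is double-bonded to the terminal methylene carbon C4. The two ends that have to meet are therefore C3 and C4, one terminal methylene carbon from each unit.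

What is the product? It is the open chain `[CH2:8]=[C:6]([CH2:4][CH2:3][CH:9]=[O:2])SC`, an aldehyde. C9 still carries its one hydrogen and is now double-bonded to O2. From C9 the chain runs through the methylene carbons C3 and C4 to C6. C8 has become a terminal methylene carbon, double-bonded to C6.

What happens to the remaining bonds? C9-O2 rises to a double bond. C3-C9 drops to a single bond. C8-C6 rises to a double bond. C6-C4 drops to a single bond. The step thus changes six bonds: one forms, one breaks, two rise to double bonds and two drop to single bonds. O2 stays on C9 and parts from C8, and each unit ends up with its double bond in a new place.

What does this step carry at the reacting atoms? A methylthio group sits on C6, the middle carbon of the allyl unit: its sulfur atom is bonded directly to C6, and a methyl group sits on the sulfur. The group stays on C6 in the product, where C6 is a carbon of the new double bond to C8. C6 carries no hydrogen. C3, C4 and C8 each carry two hydrogens, and C9 carries one. The methylthio group is the one substituent on the reacting carbons.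

What shape do the reacting atoms take between the two ends? In the calculation, O2, C3, C4, C6, C8 and C9 form a ring of six atoms at the saddle point, and that ring has a boat shape.

At B3LYP-D3(BJ)/def2-SVP in the gas phase: electronic energies, counted from the minimum at the reactant end of the path; a bond's progress is the share made of its change in Wiberg bond order between the path's two ends. The barrier comes to 30.1 kcal/mol, the reaction energy to -18.0 kcal/mol. The saddle point has C3-C4 at 2.39 Å (bond order 0.30) and O2-C8 at 1.91 Å (bond order 0.45). The 2,117 steps of its class, computed alike, have a median of 44% for how far the two forming and breaking bonds have come at the saddle point, and eight of ten lie between 37% and 54%; here it is 41% on the mean: this step lies inside that span. Cut in two at their median reaction energy, -16.3 kcal/mol, these steps part so: the more downhill half has its saddle points at a median of 41%, the other half at 46%: in this class the bonds have come less far at the saddle points of the more downhill steps; this step is of the more downhill half. Three classes, computed alike and ordered by their median reaction energies, each with that median and, behind it, the median of how far the bonds have come at its saddle points: 258 steps of the kind a 1,3-dipolar cycloaddition of an azomethine ylide to an alkene: -43.0 kcal/mol, 27%; this step's own class, 2,117 steps: -16.3 kcal/mol, 44%; 34 steps of the kind a Nazarov cyclisation: -2.8 kcal/mol, 45%. Eight of ten or more of the steps of this step's class keep within 10 points of its median; allow for as much on a next step of the class; less far the more downhill that next step is.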